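The bonds to be made and broken can be read off the drawing: `[N-:5]=[N+:9]=[O:6].COc1ccccc1C[C:2]#[CH:1]>>COc1ccccc1C[c:2]1[o:6][n:9][n:5][cH:1]1`. The step drawn here, read from left to right, is a 1,3-dipolar cycloaddition of nitrous oxide to an alkyne. Two bonds have to be made, O6-C2 and N5-C1, and no bond is gone outright from the product side. On the left stand two molecules. One is nitrous oxide, a chain of three atoms with N9 in the middle, N5 at one end and O6 at the other; as drawn, N5 carries a negative formal charge, N9 a positive one, and O6 none. The other is the alkyne, whose triple bond joins C1 and C2. C1 is the end of the chain and carries one hydrogen. C2 carries a methylene group, and that methylene group is attached to a benzene ring with a methoxy group on the neighbouring ring carbon. On the right stands one molecule with a new ring of five atoms: C2, O6, N9, N5 and C1, in that order. It carries no formal charge. N5 sits on the carbon with the hydrogen, and O6 on the carbon with the methylene group. The triple bond C2-C1 of the left side is drawn as a ring bond on the right. One set of geometries, optimised at B3LYP-D3(BJ)/def2-SVP, serves both levels; by reaction energy is meant the difference between the separate, relaxed molecules of the two sides; the energies are electronic, in the gas phase. This step's reaction energy reads -45.4 kcal/mol at M06-2X/def2-TZVP and -48.8 kcal/mol at ωB97M-V/def2-TZVP; the shift is -3.4 kcal/mol. For this class (56 counted steps), the shift has its median at -3.4 kcal/mol; -3.9 kcal/mol to -3.1 kcal/mol holds eight of ten; this step, one of those counted, lies inside that span. For a further step of this class, the estimate of the reaction energy at ωB97M-V/def2-TZVP is the value at M06-2X/def2-TZVP less 3.4 kcal/mol, usually to within 0.5 kcal/mol (how far the span above reaches from its median); the margin tells how well the one level can stand in for the other in this class, not how accurate either is. Worked on this step, -45.4 kcal/mol less 3.4 kcal/mol makes -48.8 kcal/mol: the value at ωB97M-V/def2-TZVP, to the tenth.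

How often such an estimate holds was counted on some computed cases of the class; for further cases it may hold less often.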